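Note to self: read the drawing first. Methyl groups sit on or next to every reacting atom. In `C/[CH:8]=[N+:9](/C)[O-:7]`, C8 carries a methyl group and a hydrogen, N9 carries a methyl group, and O7 hangs on N9. In `C/[CH:1]=[N:3]/C`, C1 carries a methyl group and a hydrogen, and N3 carries a methyl group. The product is `C[C@@H:8]1[N:9](C)[O:7][C@H:1](C)[N:3]1C`. The step drawn here, read from left to right, is a 1,3-dipolar cycloaddition of a nitrone to an imine. Two bonds form: O7-C1 and C8-N3. C8-N9 drops to a single bond, and N3-C1 drops to a single bond. The formal charges on N9 and O7 are gone in the product, whose five-membered ring runs C8, N9, O7, C1, N3, with stereocentres at C8 and C1. The transition state is exo. Every structure stays as optimised in the gas phase; a solvent model changes the energy alone; the zero of every barrier is the separated molecules; every barrier here is an electronic energy at B3LYP-D3(BJ)/def2-SVP. This step's barrier is 9.5 kcal/mol in the gas phase and 11.6 kcal/mol in a conductor-like polarizable continuum model of toluene: the change of medium shifts the barrier by +2.1 kcal/mol. Across the 63 steps counted in this class, the barrier shifts by a median of +1.9 kcal/mol, in eight of ten steps by +1.2 kcal/mol to +2.5 kcal/mol; this step belongs to those counted and lies within that span. Turning to a further step of this class, its barrier in the gas phase plus 1.9 kcal/mol stands for the one in the conductor-like model of toluene, plus or minus 0.7 kcal/mol, the span's greatest distance from the median; the margin is as wide as the shift scatters in the class and says nothing of a model's accuracy. Worked through for this step, 9.5 kcal/mol plus 1.9 kcal/mol equals 11.4 kcal/mol; in the conductor-like model of toluene the calculation finds 11.6 kcal/mol; the gap, 0.2 kcal/mol, lies inside the margin; without the 1.9 kcal/mol of the rule the gap is 2.1 kcal/mol.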